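Start with the bonds, and keep the reaction in front of you: `COC/[C:11]([CH:5]=[CH2:10])=[CH:9]/[CH:1]=[CH:3]\[C:4](C)=[CH2:8]>>COC[C:11]1=[CH:5]/[CH2:10][CH2:8]\[C:4](C)=[CH:3]/[CH:1]=[CH:9]\1`. What has to be made? One new bond: C10-C8 forms, and it joins the two methylene ends of the chain. What has to be broken? As drawn, no bond breaks outright. The rest is a reshuffling along the chain, so walk along it with me. C10-C5 drops to a single bond, C11-C9 drops to a single bond, C1-C3 drops to a single bond and C4-C8 drops to a single bond. Meanwhile C5-C11 rises to a double bond, C9-C1 rises to a double bond and C3-C4 rises to a double bond. The methoxymethyl group stays on C11 and the methyl group stays on C4. What do you have at the end? The product is a ring of eight carbon atoms with three double bonds.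

So what is still open? How high is the climb to the saddle point? From which point do you count it? And how far does the number move when you change the level of theory on the same geometries?

The step drawn here, read from left to right, is an 8 pi electrocyclic ring closure of an octatetraene.

The barrier is counted from the lowest conformer of the tetraene; the reactant end of the computed path is a coiled form of the chain that lies above that conformer, so a height counted from that end is smaller and is not the barrier of the reaction.

Now let us put a number on the climb, and fix the terms straight away: the setting, unless another is named: electronic energy, ωB97M-V/def2-TZVP//B3LYP-D3(BJ)/def2-SVP, the gas phase, with a barrier measured from the reactant at its lowest located minimum. How high is it, then? In the calculation, the climb to the saddle point is a 14.8 kcal/mol barrier above the reactant at its lowest located minimum, in electronic energy at ωB97M-V/def2-TZVP//B3LYP-D3(BJ)/def2-SVP in the gas phase.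

What happens if you start at the other place, the minimum at the reactant end of the path? The same saddle point then comes with a 5.9 kcal/mol barrier above the minimum at the reactant end of the path, in electronic energy at ωB97M-V/def2-TZVP//B3LYP-D3(BJ)/def2-SVP in the gas phase. You now hold two heights for one saddle point, each with its own zero.

Go back to the lowest minimum as your zero and turn to the level of theory. Keep the geometries, and change only the method that supplies the energy. With the saddle point and the minima on both sides kept as optimised at B3LYP-D3(BJ)/def2-SVP, the barrier in electronic energy above the reactant at its lowest located minimum in the gas phase comes to 11.4 kcal/mol at B3LYP-D3(BJ)/def2-SVP, 13.9 kcal/mol at B3LYP/6-31G(d), 10.8 kcal/mol at B3LYP-D3(BJ)/6-31G(d), 14.4 kcal/mol at M06-2X/def2-TZVP and 14.8 kcal/mol at ωB97M-V/def2-TZVP.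

How does each of these stand against the level that produced the geometries? Take them in turn. To begin with, in electronic energy in the gas phase, the change from B3LYP-D3(BJ)/def2-SVP to B3LYP/6-31G(d)//B3LYP-D3(BJ)/def2-SVP raises the barrier, counted from the reactant at its lowest located minimum, by 2.5 kcal/mol. Next, in electronic energy in the gas phase, the change from B3LYP-D3(BJ)/def2-SVP to B3LYP-D3(BJ)/6-31G(d)//B3LYP-D3(BJ)/def2-SVP moves the barrier, counted from the reactant at its lowest located minimum, by 0.6 kcal/mol: the two values count as about the same. And for the third pair, in electronic energy in the gas phase, the change from B3LYP-D3(BJ)/def2-SVP to M06-2X/def2-TZVP//B3LYP-D3(BJ)/def2-SVP raises the barrier, counted from the reactant at its lowest located minimum, by 3.0 kcal/mol.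

Where does the step lead, then? The step has a -24.3 kcal/mol reaction energy between the minima at the two ends of the path, in electronic energy at B3LYP-D3(BJ)/def2-SVP in the gas phase. The step shows a -27.0 kcal/mol reaction energy between the minima at the two ends of the path, in electronic energy at ωB97M-V/def2-TZVP//B3LYP-D3(BJ)/def2-SVP in the gas phase.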